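Let us put the ring on the board, `C[c:7]1[cH:3][cH:1][n:2][nH:6]1`, and read it as drawn. It is a ring of five atoms. C7 carries the methyl group and sits between C3 and N6. N6 carries a hydrogen and is joined to N2. C3 and C1 each carry one hydrogen. The products are `C[C:7]#[CH:3]` and `[N+:2](#[CH:1])[NH-:6]`, so the ring comes apart into a two-carbon fragment and a three-atom fragment. Two ring bonds go: C3-C1 breaks and C7-N6 breaks. In the drawings C7-C3 ends as a triple bond in the methyl-bearing fragment, and C1-N2 ends as a triple bond in the other, where N2 bears a formal positive charge and N6 a formal negative one.

What would one expect from the structures alone? The forecaster reasoned that two bonds of a stabilised ring are given up at once and that one fragment is a high-energy dipole. It reasoned that the reverse addition should run strongly downhill, so the forward climb should cover the whole reaction energy and a little beyond. On those grounds it expected a transition state that comes late, with both breaking bonds already stretched. The forecaster argued that the lone pair on N6 should push toward N2 and assist the cleavage at C7-N6, and that the methyl group on C7 should steady the positive character developing there. It therefore expected C7-N6 to give way first and C3-C1 to follow in a distinct second phase, so that the path would run in two stages through one transition state.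

Now we walk the path, and we need conventions for that: the level is B3LYP-D3(BJ)/def2-SVP in the gas phase and the energies are given in electronic energy, unless something else is named; a barrier is counted from the minimum at the reactant end of the path. Also, bond orders are Wiberg bond orders in the IAO basis.

We start at the reactant end and look at the two breaking bonds of the ring: at 1% of the stretch of the path in which the bonds change the electronic energy at B3LYP-D3(BJ)/def2-SVP in the gas phase is 7.6 kcal/mol above the minimum at the reactant end of the path, with C3-C1 at 1.44 Å (bond order 1.27), C7-N6 at 1.47 Å (1.17).

Next we go to the other end of the stretch and look at the same two contacts: at 99% of that stretch the energy is 113.1 kcal/mol, with C3-C1 at 2.55 Å (bond order 0.08), C7-N6 at 2.67 Å (0.06).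

Where on this stretch does the top sit? The calculation says that the transition state comes at 81% of the stretch of the path in which the bonds change. On that question, the blind forecast that the transition state would be late holds: judged by how far the bond changes have come, the transition state is late.

How high is the top? The calculation gives a 116.4 kcal/mol barrier in electronic energy above the minimum at the reactant end of the path at B3LYP-D3(BJ)/def2-SVP in the gas phase. Beside it, on the same geometries, stands a 120.7 kcal/mol barrier in electronic energy above the minimum at the reactant end of the path at ωB97M-V/def2-TZVP//B3LYP-D3(BJ)/def2-SVP in the gas phase. As for the height, the blind forecast of 88.0 kcal/mol for the barrier in electronic energy above the minimum at the reactant end of the path at B3LYP-D3(BJ)/def2-SVP in the gas phase came out 28.4 kcal/mol too low.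

Then the two breaking bonds themselves. The calculation finds that C7-N6 is half changed at 44% of the stretch of the path in which the bonds change, and that C3-C1 is half changed at 57% of that stretch. On the sequence: the blind forecast that C7-N6 would change before C3-C1 along the path has the numbers leaning in its favour: they put C7-N6 ahead, though not by enough on every measure for a firm call.

That leaves the shape of the path as a whole: the forecast that the path would run in two stages does not hold: the path has a single stage.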